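`CC(C)C[C@@H:3]([CH:9]=[CH2:8])[O:6][C:1]#[N:7]`

I start with the ring of atoms in which the bonds change. I walk it round: C1, O6, C3, C9, C8, N7, and back to C1. At the saddle point these reacting atoms form a ring of six.

The reactant is `CC(C)C[C@@H:3]([CH:9]=[CH2:8])[O:6][C:1]#[N:7]`. C3 carries the oxygen O6. O6 carries the cyano carbon C1, and C1 ends in N7. C3 also carries the vinyl group, C9 and then the methylene end C8.

The product is `CC(C)C/[CH:3]=[CH:9]/[CH2:8][N:7]=[C:1]=[O:6]`. Now I compare the two drawings, bond by bond. N7-C8 forms. O6-C3 breaks. C3-C9 rises to a double bond. C9-C8 drops to a single bond. C1-O6 rises to a double bond. The triple bond N7-C1 is drawn as a double bond in the product. One bond forms, one bond breaks, and the chain now ends in an isocyanate group on C8.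

That is the step. How high is the saddle point above the reactant? And how much does the answer depend on the level that is asked? I fix the convention: what follows is electronic energy at B3LYP-D3(BJ)/def2-SVP in the gas phase wherever nothing else is named, with each barrier counted from the reactant at its lowest located minimum. The geometries come from that level; all other levels are single points on them.

For the climb the geometry's own level returns a barrier of 13.3 kcal/mol in electronic energy above the reactant at its lowest located minimum at B3LYP-D3(BJ)/def2-SVP in the gas phase. For the two sides of the step it yields a reaction energy in electronic energy between the separate, relaxed molecules of the two sides at B3LYP-D3(BJ)/def2-SVP in the gas phase that comes to -29.9 kcal/mol.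

I turn to the next name. On the optimised structures I get a barrier of 20.2 kcal/mol in electronic energy above the reactant at its lowest located minimum at M06-2X/def2-TZVP//B3LYP-D3(BJ)/def2-SVP in the gas phase. As for the shift, going from B3LYP-D3(BJ)/def2-SVP to M06-2X/def2-TZVP//B3LYP-D3(BJ)/def2-SVP, in electronic energy in the gas phase, raises the barrier, counted from the reactant at its lowest located minimum, by 6.8 kcal/mol.

Then the next one. Here the calculation finds a barrier of 18.1 kcal/mol in electronic energy above the reactant at its lowest located minimum at ωB97M-V/def2-TZVP//B3LYP-D3(BJ)/def2-SVP in the gas phase. Against the starting number, going from B3LYP-D3(BJ)/def2-SVP to ωB97M-V/def2-TZVP//B3LYP-D3(BJ)/def2-SVP, in electronic energy in the gas phase, raises the barrier, counted from the reactant at its lowest located minimum, by 4.7 kcal/mol.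

Two levels remain, and they share a name but differ in basis set. I take them one by one. With the basis set of the geometry there is a barrier of 19.7 kcal/mol in electronic energy above the reactant at its lowest located minimum at ωB97X-D/def2-SVP//B3LYP-D3(BJ)/def2-SVP in the gas phase. For this one, going from B3LYP-D3(BJ)/def2-SVP to ωB97X-D/def2-SVP//B3LYP-D3(BJ)/def2-SVP, in electronic energy in the gas phase, raises the barrier, counted from the reactant at its lowest located minimum, by 6.4 kcal/mol. With the other basis set the computed value is a barrier of 17.6 kcal/mol in electronic energy above the reactant at its lowest located minimum at ωB97X-D/def2-TZVP//B3LYP-D3(BJ)/def2-SVP in the gas phase. And the shift: going from B3LYP-D3(BJ)/def2-SVP to ωB97X-D/def2-TZVP//B3LYP-D3(BJ)/def2-SVP, in electronic energy in the gas phase, raises the barrier, counted from the reactant at its lowest located minimum, by 4.3 kcal/mol.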